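Exam question: what does replacing the 3,5-difluorophenyl group by a phenoxy group on the furan do to the loss of carbon dioxide from the five-membered ring, and what differs at the transition state?

Both reactants, `O=[c:6]1[o:9][c:4](-c2ccc(-c3cc(F)cc(F)c3)o2)[n:5][s:7]1` and `O=[c:6]1[o:9][c:4](-c2ccc(Oc3ccccc3)o2)[n:5][s:7]1`, hold the same five-membered ring with a carbonyl group. In that ring, C4 carries the furan, and C6 carries the carbonyl oxygen and stands between S7 and O9. The varied group sits on the furan carbon across the furan oxygen from the carbon joined to C4. The change therefore lies on neither a reacting atom nor a neighbour of one: it is further off, across the furan. C4-O9 and S7-C6 break, C6 and O9 leave as carbon dioxide, and C4, N5 and S7 stay on the furan, drawn with a triple bond from C4 to N5 and a negative charge on S7.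

The forecaster pictured positive character developing at C4 and N5 at the transition state. It reasoned that a group pushing density through the furan toward C4 should stabilise that character. The forecaster judged that phenoxy would donate through its oxygen and that the difluorinated ring would withdraw mildly. It expected the phenoxy member to have the marginally lower barrier. The forecaster reasoned that the distance of the group from the breaking bonds would leave the two barriers about the same.

Energies are given in electronic energy at ωB97M-V/def2-TZVP//B3LYP-D3(BJ)/def2-SVP in the gas phase, unless something else is named, and a barrier is counted from the reactant at its lowest located minimum. On the order of the two barriers, the blind forecast that the two barriers would come out about the same does not hold: the barrier in electronic energy above the reactant at its lowest located minimum at ωB97M-V/def2-TZVP//B3LYP-D3(BJ)/def2-SVP in the gas phase for the 3,5-difluorophenyl member, 43.9 kcal/mol, is higher than that for the phenoxy member, 37.8 kcal/mol. For the size of the gap, the blind forecast of 0.5 kcal/mol for the gap between the two barriers in electronic energy above the reactant at its lowest located minimum at ωB97M-V/def2-TZVP//B3LYP-D3(BJ)/def2-SVP in the gas phase came out 5.6 kcal/mol too small. Going from the 3,5-difluorophenyl member to the phenoxy member, the barrier in electronic energy above the reactant at its lowest located minimum at ωB97M-V/def2-TZVP//B3LYP-D3(BJ)/def2-SVP in the gas phase of the phenoxy member lies 6.1 kcal/mol below that of the 3,5-difluorophenyl member. For comparison, the barrier in electronic energy above the reactant at its lowest located minimum at B3LYP-D3(BJ)/def2-SVP in the gas phase for the 3,5-difluorophenyl member, 35.4 kcal/mol, is higher than that for the phenoxy member, 32.3 kcal/mol.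

Now the two transition states. The bond orders are of Wiberg's kind, in the IAO basis and the charges are IAO charges, at B3LYP-D3(BJ)/def2-SVP. The furan stands on C4. The next bond to ask about is C4-O9. The share of its change in bond order that C4-O9 has made at the transition state of the 3,5-difluorophenyl member, 73%, and that at the transition state of the phenoxy member, 74%, are about the same. The other breaking bond is S7-C6. The share of its change in bond order that S7-C6 has made at the transition state of the 3,5-difluorophenyl member, 52%, is larger than that at the transition state of the phenoxy member, 42%. Within each member, at the transition state of the 3,5-difluorophenyl member, C4-O9 is further along than S7-C6, and C4-O9 is further along than S7-C6 at the transition state of the phenoxy member. Placed on the path, the transition state of the 3,5-difluorophenyl member is late, and the transition state of the phenoxy member is central. At the end of the step, the reaction energy in electronic energy between the separate, relaxed molecules of the two sides at ωB97M-V/def2-TZVP//B3LYP-D3(BJ)/def2-SVP in the gas phase for the phenoxy member, 19.4 kcal/mol, is lower than that for the 3,5-difluorophenyl member, 22.2 kcal/mol.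

The charges at the transition state remain. At C6, the charge on C6 at the transition state of the phenoxy member, 0.49 e, is more negative than that at the transition state of the 3,5-difluorophenyl member, 0.52 e. At O9, the charge on O9 at the transition state of the phenoxy member, -0.45 e, is more negative than that at the transition state of the 3,5-difluorophenyl member, -0.42 e. At the sulfur end of the ring, the charge on S7 at the transition state of the phenoxy member, 0.15 e, is more positive than that at the transition state of the 3,5-difluorophenyl member, 0.10 e.

Does the charge on S7 at the transition state go along with the barrier here?

In this pair the lower barrier in electronic energy above the reactant at its lowest located minimum at ωB97M-V/def2-TZVP//B3LYP-D3(BJ)/def2-SVP in the gas phase goes with the more positive charge on S7 at the transition state.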